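Where on its path does the saddle point of the step `C[C:6]1=[C:4](c2ccc(C#N)cc2)[CH2:3][S:2](=O)(=O)[CH2:5]1>>C[C:6]([C:4](c1ccc(C#N)cc1)=[CH2:3])=[CH2:5].O=[S:2]=O` lie, and how does that place stand among the steps of its class?

The bonds to break are C3-S2 and C5-S2, the two links from sulfur to carbon. No bond has to be made between atoms that were apart. Three carbon-carbon bonds change their order: C3-C4 rises to a double bond, C6-C5 rises to a double bond, and C4-C6 drops to a single bond.

The step drawn here, read from left to right, is a cheletropic loss of sulfur dioxide from a 3-sulfolene to a diene.

The reactant `C[C:6]1=[C:4](c2ccc(C#N)cc2)[CH2:3][S:2](=O)(=O)[CH2:5]1` has a ring of five atoms. Read around the ring, the atoms are S2, C3, C4, C6 and C5, and C5 is bonded back to S2. S2 is the sulfur of a sulfone: it carries two oxygen atoms, each by a double bond, and it keeps both of them. C3 and C5 are methylene carbons, each with two hydrogens and no other group, and each is bonded to S2 and to one carbon of the ring's double bond. That double bond joins C4 and C6, and the substituents stand on these two carbons. C4 carries a phenyl ring with a cyano group in the para position. C6 carries a methyl group. The two sides of the ring thus differ as drawn: C3 is next to the carbon with the aryl group, and C5 is next to the carbon with the methyl group.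

S2 leaves with its two oxygens as sulfur dioxide `O=S=O`, a molecule of three atoms. The four ring carbons make up the open chain C3, C4, C6, C5 of the diene `[CH2:5]=[C:6](C)[C:4](=[CH2:3])c1ccc(C#N)cc1`. C3 and C5 are its two methylene ends, and C4 and C6 are its inner carbons, which still bear the aryl group and the methyl group. None of the bonds of the aryl ring, the cyano group or the methyl group is among those that change.

Energies are electronic, at B3LYP-D3(BJ)/def2-SVP in the gas phase, counted from the minimum at the reactant end of the path; how far a bond has come means the share made of its change in Wiberg bond order between the path's two ends. The barrier comes to 20.3 kcal/mol, the reaction energy to +1.1 kcal/mol. The saddle point in numbers: C3-S2 2.40 Å (bond order 0.30) and C5-S2 2.18 Å (bond order 0.42). The 408 steps of its class, computed alike, have a median of 54% for how far the two breaking bonds have come at the saddle point, and eight of ten lie between 50% and 58%; here it is 54% on the mean: this step lies inside that span. Halved at the median of their reaction energies, +1.1 kcal/mol, these steps show a median of 54% at the saddle points of the half with the lower reaction energies and of 55% in the other half: within a point of each other: in this class the two halves do not part; this step is of the half with the lower reaction energies. Three classes, computed alike and ordered by their median reaction energies, each with that median and, behind it, the median of how far the bonds have come at its saddle points: a diimide reduction of an alkyne, 67 steps: -89.5 kcal/mol, 15%; a ring closure of an alpha-diazoimine to a 1,2,3-triazole, 54 steps: -22.4 kcal/mol, 20%; this step's class, 408 steps: +1.1 kcal/mol, 54%. Eight of ten or more of the steps of this step's class keep within 4 points of its median; allow for as much on a next step of the class. A basis as small as def2-SVP describes oxidised sulfur poorly. B3LYP-D3(BJ)/def2-SVP puts this step's barrier too low: on the same geometries ωB97M-V/def2-TZVP gives 34.7 kcal/mol. For steps of this kind ωB97M-V/def2-TZVP puts the reaction energy about 13 kcal/mol higher than B3LYP-D3(BJ)/def2-SVP does, which would make it about +14 kcal/mol for this step. At ωB97M-V/def2-TZVP the median reaction energy for this step's class would be about +14 kcal/mol in place of +1.1 kcal/mol.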